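A: The forecaster saw the drawn structures, the bonds that change, the level and the medium; it saw no number of the calculation, neither an energy nor a distance. The step as drawn is `C[C:1]1=[CH:6][C@H:5](c2ccccc2)[S:2](=O)(=O)[CH2:4]1>>C[C:1](/[CH:6]=[CH:5]/c1ccccc1)=[CH2:4].O=[S:2]=O`.

B: Read the drawing for me, left side first.

A: The reactant `C[C:1]1=[CH:6][C@H:5](c2ccccc2)[S:2](=O)(=O)[CH2:4]1` holds a five-membered ring. That ring contains a sulfur atom bearing two oxygens. C1 carries the methyl group and is double-bonded to C6, C5 carries the phenyl group and stands between C6 and S2, and C4 is a methylene between C1 and S2.

B: And the right side?

A: There stand `[CH2:4]=[C:1](C)/[CH:6]=[CH:5]/c1ccccc1` and `O=[S:2]=O`. C5-S2 and C4-S2 break, C5-C6 and C1-C4 rise to double bonds, and C6-C1 drops to a single bond.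

A: As drawn, from left to right, this step is a cheletropic loss of sulfur dioxide from a 3-sulfolene to a diene.

B: What would somebody reason from the structures alone? Start with the two bonds to sulfur.

A: The forecaster reasoned that the phenyl group would delocalise the partial radical or carbanionic character developing at C5. It expected C5-S2 to be the more advanced of the two breaking bonds. The forecaster reasoned that the plain methylene at C4 would get less help, and that C4-S2 would trail. Both bonds were expected to stretch beyond a normal length at the saddle point, with C5-S2 expected to be the longer.

B: And the height of the barrier, and the place of the saddle point on the path?

A: The forecaster expected a barrier of ordinary pericyclic height, lowered somewhat by the benzylic stabilisation at C5. It reasoned that the electronic price of the overall step would push the transition state toward the middle of the path. It concluded that the transition state would be central.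

B: Then over to the calculation. Is there a proper saddle point to talk about?

A: The optimised saddle point has a single imaginary frequency of 208i cm-1, and the path runs in one stage.

B: Energies, then. On what footing?

A: For everything that comes, the level is ωB97M-V/def2-TZVP//B3LYP-D3(BJ)/def2-SVP in the gas phase and the energies are given in electronic energy, unless something else is named; a barrier is counted from the reactant at its lowest located minimum. For the overall step the calculation places a reaction energy of 15.5 kcal/mol in electronic energy between the separate, relaxed molecules of the two sides at ωB97M-V/def2-TZVP//B3LYP-D3(BJ)/def2-SVP in the gas phase.

B: How high is the climb?

A: The calculation arrives at a barrier of 29.9 kcal/mol in electronic energy above the reactant at its lowest located minimum at ωB97M-V/def2-TZVP//B3LYP-D3(BJ)/def2-SVP in the gas phase. The blind forecast of 29.0 kcal/mol for the barrier in electronic energy above the reactant at its lowest located minimum at ωB97M-V/def2-TZVP//B3LYP-D3(BJ)/def2-SVP in the gas phase came out 0.9 kcal/mol too low, which counts as a hit.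

B: Now the geometry, one bond at a time. What happens on the phenyl side?

A: The computed structures have C5-S2 at 1.88 Å at the reactant end of the path and C5-S2 at 2.49 Å at the transition state. The forecast of 2.60 Å for C5-S2 came out 0.11 Å too long, which counts as a hit.

B: And on the methylene side?

A: There the path goes from C4-S2 at 1.84 Å at the reactant end of the path to C4-S2 at 2.09 Å at the transition state. The forecast of 2.30 Å for C4-S2 came out 0.21 Å too long.

B: Lengths alone say little about how far each bond has come. What about the electrons?

A: A word on terms: by bond order is meant the Wiberg bond order in the IAO basis, by charge the IAO charge, at B3LYP-D3(BJ)/def2-SVP. The saddle point carries a bond order of 0.25 for C5-S2 at the transition state and a bond order of 0.49 for C4-S2. In the carbon frame stand a bond order of 1.35 for C5-C6, a bond order of 1.24 for C1-C4 and a bond order of 1.50 for C6-C1.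

B: And the sulfur atom itself?

A: The calculation gives S2 with a charge of 1.89 e at the reactant end of the path and S2 with a charge of 1.52 e at the transition state. At the methylene carbon it gives C4 with a charge of -0.44 e at the reactant end of the path and C4 with a charge of -0.37 e at the transition state.

B: How does the motion over the saddle point divide between the two bonds?

A: C5-S2 makes up 39% of the stretching of the two breaking bonds in the imaginary mode, and C4-S2 makes up 61% of the stretching of the two breaking bonds in the imaginary mode.

B: Last question: where on the path does the saddle point stand?

A: C5-S2 stands at 64% of its change in bond order at the transition state, and C4-S2 stands at 38% of its change in bond order. The two breaking bonds have made 51% of their change in bond order on average, with a synchronicity of 0.74 at the transition state. The blind forecast that the transition state would be central holds: the saddle point is central.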